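Anyone planning this reaction starts with what sits on each reacting atom in `c1ccc(-[c:4]2o[cH:2][cH:6][cH:9]2)cc1.FC(F)[CH:3]=[O:5]>>FC(F)[C@H:3]1[C@H:2]2O[C@:4](c3ccccc3)([CH:9]=[CH:6]2)[O:5]1`. C4 of the five-membered ring carries the phenyl group, and C2, at the other side of the ring oxygen, carries a hydrogen. Across from them stands the aldehyde, where C3 holds a hydrogen and the difluoromethyl group, and O5 is the carbonyl oxygen. The two ends of the ring are different, and so are the two ends of the aldehyde. As drawn, the aldehyde carbon goes to the hydrogen-bearing end of the ring and the oxygen goes to the phenyl-bearing end.

As drawn, from left to right, this step is a hetero-Diels-Alder reaction of a diene with a heterodienophile. Two bonds form: C2-C3 closes on one side and C4-O5 on the other. C4 then holds two oxygens and the phenyl group. C6-C9 rises to a double bond, while C2-C6 and C9-C4 each drop to a single bond. C3-O5 drops to a single bond as well.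

At the saddle point the reacting atoms form a ring of six atoms, and its shape is exo, with the difluoromethyl group as the reference group. The saddle point and the minima on both sides were optimised at B3LYP-D3(BJ)/def2-SVP, and every other level here is a single point on those geometries. How high is this saddle point, and how far does that number differ from level to level?

Unless the sentence names something else, read every energy as electronic energy at B3LYP-D3(BJ)/def2-SVP in the gas phase and every barrier as measured from the separated molecules.

Start with the two levels that change only the basis set. For the first of them, from B3LYP-D3(BJ)/def2-SVP to B3LYP-D3(BJ)/6-31G(d)//B3LYP-D3(BJ)/def2-SVP the barrier, counted from the separated molecules, falls by 1.5 kcal/mol; both barriers are in electronic energy in the gas phase. For the second, from B3LYP-D3(BJ)/def2-SVP to B3LYP-D3(BJ)/def2-TZVP//B3LYP-D3(BJ)/def2-SVP the barrier, counted from the separated molecules, rises by 3.4 kcal/mol; both barriers are in electronic energy in the gas phase.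

Next come two levels with a new functional, each with a basis set of its own. Here from B3LYP-D3(BJ)/def2-SVP to M06-2X/6-311+G(d,p)//B3LYP-D3(BJ)/def2-SVP the barrier, counted from the separated molecules, rises by 1.7 kcal/mol; both barriers are in electronic energy in the gas phase. With the second basis set, from B3LYP-D3(BJ)/def2-SVP to M06-2X/def2-TZVP//B3LYP-D3(BJ)/def2-SVP the barrier, counted from the separated molecules, rises by 3.5 kcal/mol; both barriers are in electronic energy in the gas phase.

One level remains, and it keeps the basis set of the geometry's level and changes the functional. In this case from B3LYP-D3(BJ)/def2-SVP to PBE0-D3(BJ)/def2-SVP//B3LYP-D3(BJ)/def2-SVP the barrier, counted from the separated molecules, falls by 3.5 kcal/mol; both barriers are in electronic energy in the gas phase.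

Now for the barriers themselves, in the same order: with the saddle point and the minima on both sides kept as optimised at B3LYP-D3(BJ)/def2-SVP, the barrier in electronic energy above the separated molecules in the gas phase comes to 14.7 kcal/mol at B3LYP-D3(BJ)/def2-SVP, 13.2 kcal/mol at B3LYP-D3(BJ)/6-31G(d), 18.1 kcal/mol at B3LYP-D3(BJ)/def2-TZVP, 16.4 kcal/mol at M06-2X/6-311+G(d,p), 18.2 kcal/mol at M06-2X/def2-TZVP and 11.2 kcal/mol at PBE0-D3(BJ)/def2-SVP.

What about the two sides of the reaction, the starting molecules and the bicyclic product? The step carries a reaction energy that comes to 1.3 kcal/mol between the separate, relaxed molecules of the two sides, in electronic energy at B3LYP-D3(BJ)/def2-SVP in the gas phase. Next in line stands a reaction energy that comes to -0.5 kcal/mol between the separate, relaxed molecules of the two sides, in electronic energy at B3LYP-D3(BJ)/6-31G(d)//B3LYP-D3(BJ)/def2-SVP in the gas phase, and after it comes a reaction energy that comes to 6.4 kcal/mol between the separate, relaxed molecules of the two sides, in electronic energy at B3LYP-D3(BJ)/def2-TZVP//B3LYP-D3(BJ)/def2-SVP in the gas phase. The next pair opens with a reaction energy that comes to -3.6 kcal/mol between the separate, relaxed molecules of the two sides, in electronic energy at M06-2X/6-311+G(d,p)//B3LYP-D3(BJ)/def2-SVP in the gas phase. Its second member is a reaction energy that comes to -1.8 kcal/mol between the separate, relaxed molecules of the two sides, in electronic energy at M06-2X/def2-TZVP//B3LYP-D3(BJ)/def2-SVP in the gas phase. The last entry is a reaction energy that comes to -6.7 kcal/mol between the separate, relaxed molecules of the two sides, in electronic energy at PBE0-D3(BJ)/def2-SVP//B3LYP-D3(BJ)/def2-SVP in the gas phase.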